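The bonds to make and break can be read off `CC(C)=C(C)C[CH:9]=[O:6].[H][H]>>CC(C)=C(C)C[CH2:9][OH:6]`: C9-Ha and O6-Hb form, Hb-Ha breaks, and C9-O6 drops to a single bond. A class means here the same pattern of bonds that form, break or change their order, between the same elements; its members are steps of two public data sets, computed anew.

Two molecules stand on the left. `[H][H]` is the hydrogen molecule, two atoms, Ha and Hb, joined by one single bond and carrying nothing else. The other, `CC(C)=C(C)C[CH:9]=[O:6]`, is an aldehyde with a carbon-carbon double bond in its chain. Its reacting end is the carbonyl group: C9 is doubly bonded to O6, and it also carries one hydrogen of its own and a methylene group. O6 is bonded to C9 alone.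

One methylene group separates C9 from the alkene. The alkene carbon next to that methylene group carries one methyl group, and its double-bonded partner carries two, so all four positions on the alkene are taken by carbon. These carbons bear no labels, and none of their bonds changes in this step. The carbon-carbon double bond stands in the product just as it stands in the aldehyde.

The hydrogen molecule is split across the carbonyl group, one atom to each end. At the saddle point, the reacting atoms C9, O6, Hb and Ha form a ring of four atoms. Nothing leaves, and every atom of the two molecules ends up in one product, `CC(C)=C(C)C[CH2:9][OH:6]`. This is a primary alcohol: C9 now bears Ha beside its own hydrogen, and O6 bears Hb as a hydroxyl group.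

The geometries come from B3LYP-D3(BJ)/def2-SVP; the barriers, electronic energies in the gas phase, count from the separated molecules. -1.7 kcal/mol: by so much this step's barrier moves from B3LYP/def2-SVP, 67.8 kcal/mol, to B3LYP-D3(BJ)/def2-SVP, 66.1 kcal/mol. Over 44 steps of the class, computed alike, that change has a median of -2.2 kcal/mol; its middle eight tenths run from -2.7 kcal/mol to -1.7 kcal/mol: this step lies at the upper edge of that span. A next step of this class computed alike: its barrier at B3LYP/def2-SVP plus the class's median, give or take 0.5 kcal/mol, is what to expect at B3LYP-D3(BJ)/def2-SVP: it held in eight of ten or more of these steps. This step's own sum, 65.6 kcal/mol, misses its barrier at B3LYP-D3(BJ)/def2-SVP by 0.5 kcal/mol: within the allowance; taken as it is, the barrier at B3LYP/def2-SVP misses that at B3LYP-D3(BJ)/def2-SVP by 1.7 kcal/mol; this step is itself among the 44 steps counted.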